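`O=[C:5]=[CH:9]c1cccs1.C(c1cccs1)=[C:3]=[O:1]`

A thiophene ring sits directly on C9 of one ketene, and in the other a thiophene ring sits on the carbon double-bonded to C3: `O=[C:5]=[CH:9]c1cccs1.C(c1cccs1)=[C:3]=[O:1]>>O=[C:5]1[C@H:9](c2cccs2)/[C:3](=C\c2cccs2)[O:1]1`.

As drawn, from left to right, this step is a [2+2] cycloaddition of two ketenes to a 4-alkylidene beta-lactone (the diketene type).

On the left stand two molecules of one and the same compound, a ketene whose end carbon carries a hydrogen and a thiophene ring. The labels separate the jobs of the two molecules. In one, the reacting atoms are C5, the central ketene carbon, and C9, the end carbon with the ring on it. In the other, they are C3, again the central ketene carbon, and O1, its oxygen. On the right stands a single molecule, `O=[C:5]1[O:1]/[C:3](=C/c2cccs2)[C@H:9]1c1cccs1`, and it holds a four-membered ring. Two bonds are new. C9-C3 forms between the end carbon of one molecule and the central carbon of the other. C5-O1 forms between the central carbon of the one molecule and the oxygen of the other. C9-C5 drops to a single bond, and C3-O1 drops to a single bond. C5 becomes the carbonyl carbon of the lactone, and O1 becomes its ring oxygen. C3 ends as a ring atom with a double bond outward to the carbon that holds the other thiophene ring, and that double bond is drawn with a defined geometry. C9 ends with four different groups on it, the hydrogen, the thiophene ring, C5 and C3, and it is drawn as a stereocentre.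

A reaction energy here is the product side's energy less the reactant side's, taken between the separate, relaxed molecules of the two sides; throughout this class two molecules become one; the level is B3LYP-D3(BJ)/def2-SVP in the gas phase, for geometries and harmonic frequencies too; free energies are for ideal gases at 298.15 K, each species at 1 atm. In electronic energy the reaction energy is -31.4 kcal/mol, in free energy -13.1 kcal/mol: this step's correction comes to +18.3 kcal/mol. Two molecules end as one, so free motion has turned into vibration: the entropy term alone comes to +15.0 kcal/mol; beside the entropy term stands +3.3 kcal/mol of zero-point energy and thermal enthalpy. Across all classes, over 22,021 computed steps in which two molecules become one (none larger than 28 non-hydrogen atoms), the corrections have their median at +18.1 kcal/mol; +16.1 kcal/mol to +19.7 kcal/mol holds four in five; without a class to go by, the estimate is the electronic reaction energy plus 18.1 kcal/mol, give or take 2.0 kcal/mol. The margin is too narrow for some kinds of joining, though, whose correction is only about 15 kcal/mol. In this class by itself 134 steps are counted: a median correction of +17.4 kcal/mol, with four in five from +16.9 kcal/mol to +18.1 kcal/mol; this step lies over that range. The class's rule gives a further step's reaction energy in free energy as its electronic reaction energy plus 17.4 kcal/mol, give or take 0.7 kcal/mol, as far as that range reaches from the median; neither margin says how accurate a reaction energy is at this level: each measures the spread of the correction. Here the rule by the count of molecules yields -13.3 kcal/mol and the calculation -13.1 kcal/mol: a gap of 0.2 kcal/mol, inside that rule's margin of 2.0 kcal/mol. With the class's median instead, -31.4 kcal/mol plus 17.4 kcal/mol makes -14.0 kcal/mol, 0.9 kcal/mol away from the computed -13.1 kcal/mol, outside the class's margin of 0.7 kcal/mol; on this step the rule by the count of molecules is the closer of the two.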